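`CS[C:7](=[S:8])[O:2][C@H:3](CCC(=O)C(F)(F)F)[CH3:9]`

I start with the drawing. C3 carries O2, C9 and a chain that ends in a trifluoromethyl ketone. C9 is a methyl carbon and holds H9. O2 links C3 to C7. C7 bears S8 as a thione sulfur, and also a second sulfur with a methyl group on it.

The step is `CS[C:7](=[S:8])[O:2][C@H:3](CCC(=O)C(F)(F)F)[CH3:9]>>CS[C:7]([SH:8])=[O:2].O=C(CC[CH:3]=[CH2:9])C(F)(F)F`.

As drawn, from left to right, this step is a Chugaev elimination.

I read the changes off the two sides. H9-S8 forms. H9-C9 breaks. C3-O2 breaks. C9-C3 rises to a double bond, O2-C7 rises to a double bond, and C7-S8 drops to a single bond. I walk the atoms: H9, S8, C7, O2, C3, C9. They close a ring of six atoms at the transition state.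

The forecaster reasoned that C3 was secondary and could bear partial positive charge. It reasoned that O2 could take up electron density as the bond stretched. The forecaster expected C3-O2 to lengthen first and hydrogen transfer to come second. The forecaster thought a methyl hydrogen was the least activated kind, so the transfer would lag. The forecaster judged that partial bond breaking at O2 and partial bond making at S8 would put the transition state midway. The forecaster argued that the softness of sulfur and the cyclic geometry should keep the barrier below that of an acyclic ester pyrolysis, but was mistaken to count the geometry as a difference, since ester pyrolysis also runs through a cyclic transition state. It expected one smooth stage.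

Now to the calculation. The level is B3LYP-D3(BJ)/def2-SVP in the gas phase, the energies are given in electronic energy and a barrier is counted from the minimum at the reactant end of the path, unless something else is named. Bond orders need a meaning too. By bond order is meant the Wiberg bond order in the IAO basis.

I start with C3-O2 and H9-C9, and I keep H9-S8 in view. 26% into the stretch of the path in which the bonds change, the electronic energy at B3LYP-D3(BJ)/def2-SVP in the gas phase stands at 25.0 kcal/mol above the minimum at the reactant end of the path; H9-S8 is 2.11 Å long (bond order 0.09), H9-C9 is 1.11 Å long (0.83), C3-O2 is 1.84 Å long (0.61).

Where does the transition state lie? 57% of the stretch of the path in which the bonds change lies before the transition state.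

The computed climb comes out as a barrier of 37.7 kcal/mol at ωB97M-V/def2-TZVP//B3LYP-D3(BJ)/def2-SVP in the gas phase, in electronic energy, above the minimum at the reactant end of the path. Next to it stands a barrier of 31.9 kcal/mol at B3LYP-D3(BJ)/def2-SVP in the gas phase, in electronic energy, above the minimum at the reactant end of the path. The blind forecast of 33.0 kcal/mol for the barrier in electronic energy above the minimum at the reactant end of the path at B3LYP-D3(BJ)/def2-SVP in the gas phase lies 1.1 kcal/mol over the calculated value and counts as a hit.

How far along are the bonds at the saddle point? The blind forecast that the transition state would be central holds: at the transition state the three forming and breaking bonds stand, on average, at 48% of their change in bond order; under 40% counts as early and over 60% as late, so it is central; the per cent of the stretch measures something else, the place on the way.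

Do the bonds change together or one after the other? The blind forecast that C3-O2 would change before H9-C9 along the path holds: along the path H9-C9 lags behind C3-O2. I pin that down with C3-O2 and H9-C9. C3-O2 is half changed at 42% of the stretch of the path in which the bonds change. H9-C9 is half changed at 62% of that stretch. Next I set C3-O2 against H9-S8. Along the path C3-O2 changes before H9-S8.

What shape has the path as a whole? The blind forecast that the path would run in one stage holds: the path runs in one stage.

I finish on H9-S8 and C3-O2 once more. 100% into the stretch of the path in which the bonds change, the electronic energy at B3LYP-D3(BJ)/def2-SVP in the gas phase stands at 17.2 kcal/mol above the minimum at the reactant end of the path; H9-S8 is 1.36 Å long (bond order 0.90), H9-C9 is 1.98 Å long (0.05), C3-O2 is 2.43 Å long (0.03).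

From the point at 100% of that stretch the energy has 10.0 kcal/mol yet to fall to the minimum at the product end of the path. The calculation gives a 7.2 kcal/mol reaction energy at B3LYP-D3(BJ)/def2-SVP in the gas phase, in electronic energy, between the minima at the two ends of the path.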